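Reading `CN(C)C(=O)C[CH2:1][N+:6]#[C-:8]>>CN(C)C(=O)C[CH2:1][C:8]#[N:6]` from the left, C1 is a methylene carbon that carries the isocyano group through N6, with C8 as the terminal atom of that group. As drawn, from left to right, this step is a rearrangement of an isocyanide to a nitrile. The reactant `[C-:8]#[N+:6][CH2:1]CC(=O)N(C)C` is an open chain with a dimethylamide group at one end and the isocyano group at the other, and two methylene carbons lie between the carbonyl carbon and N6. As drawn, N6 bears a formal positive charge and C8 a formal negative charge. The product `CN(C)C(=O)C[CH2:1][C:8]#[N:6]` bears a cyano group on C1, with N6 as the terminal atom and formal charges on neither N6 nor C8. One molecule stands on each side of the arrow, and the two are isomers. On the product side, C1-C8 is a new bond and C1-N6 is gone. The level is B3LYP-D3(BJ)/def2-SVP in the gas phase, for geometries and harmonic frequencies too; throughout this class one molecule becomes another; each reaction energy is the difference between the reactant and the product, each at its lowest located minimum: what the product side has, less what the reactant side has; free energies are for ideal gases at 298.15 K, each species at 1 atm. In electronic energy the reaction energy is -20.1 kcal/mol, in free energy -20.3 kcal/mol: this step's correction comes to -0.2 kcal/mol. -0.2 kcal/mol is the entropy term by itself: with the count of molecules unchanged, translation carries over and rotation nearly so. Class aside, over 14,077 computed steps in which one molecule becomes another, none larger than 26 non-hydrogen atoms, the median correction is 0.0 kcal/mol, four in five from -1.7 kcal/mol to +2.8 kcal/mol; for any such step of a class not counted here the electronic reaction energy stands as the estimate; margin 2.8 kcal/mol. Within the class, over 192 counted steps, the correction has its median at +0.4 kcal/mol; +0.1 kcal/mol to +0.5 kcal/mol holds four of five; this step lies under that range. The reaction energy in free energy of a further step of this class is estimated by its electronic reaction energy plus 0.4 kcal/mol, the margin being 0.3 kcal/mol, as far as that range reaches from the median; neither margin says how accurate a reaction energy is at this level: each measures the spread of the correction. This step by the coarser rule: -20.1 kcal/mol unchanged, against -20.3 kcal/mol from the calculation, a gap of 0.2 kcal/mol, inside that rule's margin of 2.8 kcal/mol. With the class's median instead, -20.1 kcal/mol plus 0.4 kcal/mol makes -19.7 kcal/mol, 0.6 kcal/mol away from the computed -20.3 kcal/mol, outside the class's margin of 0.3 kcal/mol; here the coarser rule comes nearer.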